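`CCOC(=O)[C:7]#[N+:9][O-:2].C[C:1]#[CH:3]`

Two bonds have to be made, C7-C1 and O2-C3, in `CCOC(=O)[C:7]#[N+:9][O-:2].C[C:1]#[CH:3]>>CCOC(=O)[c:7]1[n:9][o:2][cH:3][c:1]1C`. As drawn, from left to right, this step is a 1,3-dipolar cycloaddition of a nitrile oxide to an alkyne.

On the left stands the nitrile oxide, an ethyl ester whose carbonyl carbon is attached to C7. C7 is triple-bonded to N9, N9 carries a formal positive charge, and O2 on N9 carries a formal negative charge. The other molecule is propyne: C1 bears the methyl group, C3 bears the one hydrogen, and the triple bond runs between them. On the right stands one neutral molecule, an isoxazole with an ethyl ester and a methyl group on neighbouring ring carbons. Its five-membered ring runs C7, N9, O2, C3, C1 and back to C7. C7-C1 joins the ester-bearing carbon to the methyl-bearing carbon, and O2-C3 joins the oxygen to the carbon with the hydrogen. No bond is drawn as broken outright, and no atom leaves its partner. What is gone on the product side is both triple bonds and both formal charges: C7 and N9 are now ring neighbours, and so are C1 and C3.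

The energies are electronic, in the gas phase; the geometries come from B3LYP-D3(BJ)/def2-SVP and stay the same at both levels; each reaction energy is taken between the separate, relaxed molecules of the two sides. From B3LYP-D3(BJ)/def2-SVP to B3LYP-D3(BJ)/def2-TZVP this step's reaction energy goes from -82.3 kcal/mol to -76.3 kcal/mol, a shift of +6.0 kcal/mol. In this class, with 231 steps counted, the same change of level shifts the reaction energy by +6.5 kcal/mol in the median, by +5.4 kcal/mol to +7.7 kcal/mol in eight of ten; among those counted, this step lies inside that span. On a further step of the class, the class's rule gives that step's reaction energy at B3LYP-D3(BJ)/def2-TZVP as the one at B3LYP-D3(BJ)/def2-SVP plus 6.5 kcal/mol, give or take 1.2 kcal/mol (how far that span reaches from its median); that margin is on the change of level alone. This step by the rule: -82.3 kcal/mol plus 6.5 kcal/mol comes to -75.8 kcal/mol, where B3LYP-D3(BJ)/def2-TZVP gives -76.3 kcal/mol, a gap of 0.5 kcal/mol, inside the margin.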